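Start with the groups on and next to the reacting atoms in this reaction: `CC[CH:4]=[C:5]=O.CCC(C)=[C:6]=[O:9]>>CC/C(C)=[C:6]1/[C@@H:4](CC)[C:5](=O)[O:9]1`. As drawn, from left to right, this step is a [2+2] cycloaddition of two ketenes to a 4-alkylidene beta-lactone (the diketene type). What do you find on the left? In `CC[CH:4]=[C:5]=O`, C4 carries an ethyl group and one hydrogen, and it is doubly bonded to C5. C5 has two neighbours, C4 and an oxygen, each joined to it by a double bond. Now the partner, `CCC(C)=[C:6]=[O:9]`. Here C6 is the middle carbon, with O9 on one side and, on the other, a carbon that bears an ethyl group and a methyl group. That carbon has no hydrogen and carries no label: it takes no new bond.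

Which bonds change, then? Two bonds form, and you can see that they run crosswise between the two molecules. C4-C6 is a new bond, carbon to carbon. C5-O9 is the other new bond, carbon to oxygen. Each ketene gives up one double bond: C4-C5 drops to a single bond, and C6-O9 drops to a single bond. What about the oxygen on C5, and the double bond from C6 to its substituted neighbour? Both stay double as drawn.

What is new in the product? You now have a four-membered ring of C4, C5, O9 and C6, with O9 as its one oxygen. C4 bears the ethyl group and the hydrogen and is drawn with a defined configuration, C5 bears the carbonyl oxygen, and C6 bears the exocyclic double bond to the carbon with the ethyl and methyl groups.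

The geometries come from B3LYP-D3(BJ)/def2-SVP; the barriers, electronic energies in the gas phase, count from the separated molecules. +3.3 kcal/mol: by so much this step's barrier moves from B3LYP-D3(BJ)/def2-SVP, 16.7 kcal/mol, to B3LYP-D3(BJ)/def2-TZVP, 20.0 kcal/mol. Among the 266 steps of its class computed alike the median move is +2.5 kcal/mol; between +1.2 kcal/mol and +3.4 kcal/mol lie eight of ten: this step lies inside that span. What to allow for on a next step of this class computed alike: 1.3 kcal/mol around the barrier at B3LYP-D3(BJ)/def2-SVP with the class's median added, as in eight of ten or more of these steps. This step's own sum, 19.2 kcal/mol, misses its barrier at B3LYP-D3(BJ)/def2-TZVP by 0.8 kcal/mol: within the allowance.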